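`CSC(=S)O[C@H](C)[CH2:6][CH2:5][O:7][C:4](C)=[O:3]`

Start with what you can read off the drawing. C5 is a methylene carbon carrying the acetate oxygen O7, and O7 is bonded to the acyl carbon C4, which carries the carbonyl oxygen O3 and a methyl group. Next door, C6 is a second methylene carbon holding H6, and C6 is joined to the stereogenic carbon that bears the sulfur-containing ester group and a methyl group. Here is the step as drawn: `CSC(=S)O[C@H](C)[CH2:6][CH2:5][O:7][C:4](C)=[O:3]>>CSC(=S)O[C@H](C)[CH:6]=[CH2:5].C[C:4](=[O:7])[OH:3]`. The step drawn here, read from left to right, is an ester pyrolysis (syn elimination of an acid from a carboxylic or carbonic ester).

Which bonds change? H6-O3 forms, while H6-C6 and C5-O7 break. C6-C5 rises to a double bond, O7-C4 rises to a double bond, and C4-O3 drops to a single bond. In the transition state H6, C6, C5, O7, C4 and O3 form a ring of six atoms.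

What would you expect from these structures alone? The forecaster reasoned that alkyl substitution at C6 should ease the new double bond a little. The forecaster judged that O3 would be a reasonable proton acceptor. It expected only moderate anion character on the leaving acetate, so the barrier should stay in the range of cyclic ester eliminations. The forecaster pictured H6 roughly midway between C6 and O3, and it reasoned that H6-C6 and H6-O3 would change simultaneously. The forecaster expected the stretch of C5-O7 to run ahead of the hydrogen transfer, and it concluded that the transition state would be neither early nor late but central. All the bond changes should funnel through one saddle, and the forecaster concluded that the path would run in a single stage.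

Now let us walk the path. What follows is electronic energy at B3LYP-D3(BJ)/def2-SVP in the gas phase wherever nothing else is named, with each barrier counted from the minimum at the reactant end of the path. For the changing bonds, bond orders are Wiberg bond orders in the IAO basis and charges are IAO charges. Keep your eye on H6 and on C5-O7. At 23% of the stretch of the path in which the bonds change the electronic energy at B3LYP-D3(BJ)/def2-SVP in the gas phase is 31.0 kcal/mol above the minimum at the reactant end of the path, with H6-O3 at 1.62 Å (bond order 0.10), H6-C6 at 1.10 Å (0.80), C5-O7 at 1.71 Å (0.79).

How high does the climb go? The calculation gives a barrier in electronic energy above the minimum at the reactant end of the path at ωB97M-V/def2-TZVP//B3LYP-D3(BJ)/def2-SVP in the gas phase that comes to 50.1 kcal/mol. The path's own profile carries a barrier in electronic energy above the minimum at the reactant end of the path at B3LYP-D3(BJ)/def2-SVP in the gas phase that comes to 47.0 kcal/mol. The blind forecast of 46.0 kcal/mol for the barrier in electronic energy above the minimum at the reactant end of the path at B3LYP-D3(BJ)/def2-SVP in the gas phase was 1.0 kcal/mol too low, which counts as a hit.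

Where does the transition state lie? The transition state comes at 48% of the stretch of the path in which the bonds change. The blind forecast that the transition state would be central holds: judged by how far the bond changes have come at the transition state, 53% on average (under 40% early, over 60% late), the transition state is central; the per cent of the stretch says where it lies on the way, which is another measure.

Do H6-C6 and H6-O3 change together or one after the other? The blind forecast that the two bonds would change together along the path is left without a verdict here. On H6, H6-C6 reaches half of its change at 46% of the stretch of the path in which the bonds change, and H6-O3 reaches half of its change at 48% of that stretch. Then C5-O7: C5-O7 reaches half of its change at 48% of that stretch. For the path as a whole, the blind forecast that the path would run in one stage holds: along the path the bonds change in one stage.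

Now look once more at the former H6 on O3 and at C5-O7. At 77% of the stretch of the path in which the bonds change the electronic energy at B3LYP-D3(BJ)/def2-SVP in the gas phase is 33.6 kcal/mol above the minimum at the reactant end of the path, with H6-O3 at 0.99 Å (bond order 0.74), H6-C6 at 1.78 Å (0.08), C5-O7 at 2.09 Å (0.14). The point at 77% of that stretch is not the path's end: its energy stands 20.8 kcal/mol above the minimum at the product end of the path. For the whole step the calculation finds a reaction energy in electronic energy between the minima at the two ends of the path at B3LYP-D3(BJ)/def2-SVP in the gas phase that comes to 12.8 kcal/mol.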